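`C[Si](C)(C)C[C:6]1=[C:9](C)[C:2](=[O:5])[C:4](=[O:1])[O:10]1`

How high is the barrier for this ring to lose carbon monoxide, and which of its several numbers should I quote?

Good question, and we can start from the drawing. The reactant holds a five-membered ring. Going round it, we meet O10, C4, C2, C9 and C6. C4 carries the oxygen O1 and C2 carries the oxygen O5, so two carbonyl groups stand side by side. C9 bears a methyl group and C6 bears a trimethylsilylmethyl group. Here is the step as drawn: `C[Si](C)(C)C[C:6]1=[C:9](C)[C:2](=[O:5])[C:4](=[O:1])[O:10]1>>C[Si](C)(C)C[C:6]([C:9](C)=[C:2]=[O:5])=[O:10].[C-:4]#[O+:1]`. As drawn, from left to right, this step is a loss of carbon monoxide from a furan-2,3-dione to an alpha-oxoketene.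

Read the change off the two sides. C4 leaves with O1, so O10-C4 and C4-C2 break. In the other product, O10-C6 rises to a double bond, C2-C9 rises to a double bond and C9-C6 drops to a single bond.

How high should that climb be? The forecaster reasoned that the stable departing molecule would keep the saddle point within reach. It thought that repulsion between the adjacent carbonyl groups should help as well. Against that, two bonds to one carbon would have to loosen at once. The forecaster expected the reorganisation of electrons to run through the whole ring. For the end of the step, the forecaster expected the products to lie above the reactant in electronic energy. It reasoned that the new triple bond and the conjugation would only partly repay the lost ring bonds.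

Now to the heights themselves. Barriers are counted from the reactant at its lowest located minimum; unless something else is named they are given in electronic energy, in the gas phase, at ωB97M-V/def2-TZVP//B3LYP-D3(BJ)/def2-SVP. The calculation gives a barrier of 31.7 kcal/mol in electronic energy above the reactant at its lowest located minimum at ωB97M-V/def2-TZVP//B3LYP-D3(BJ)/def2-SVP in the gas phase. On the height of that saddle point, the blind forecast of 33.0 kcal/mol for the barrier in electronic energy above the reactant at its lowest located minimum at ωB97M-V/def2-TZVP//B3LYP-D3(BJ)/def2-SVP in the gas phase came out 1.3 kcal/mol too high, which counts as a hit.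

The same saddle point carries other numbers, one for each kind of energy. Zero-point energy is the vibrational energy that a molecule keeps even at its lowest level. Including it, the climb comes out as a barrier of 29.3 kcal/mol in electronic energy with zero-point energy above the reactant at its lowest located minimum at ωB97M-V/def2-TZVP//B3LYP-D3(BJ)/def2-SVP in the gas phase. Enthalpy comes next, with a barrier of 29.8 kcal/mol in enthalpy above the reactant at its lowest located minimum at ωB97M-V/def2-TZVP//B3LYP-D3(BJ)/def2-SVP in the gas phase. Free energy then gives a barrier of 28.9 kcal/mol in free energy (harmonic, 1 atm) above the reactant at its lowest located minimum at ωB97M-V/def2-TZVP//B3LYP-D3(BJ)/def2-SVP in the gas phase. Treating the low modes after Grimme gives a barrier of 28.8 kcal/mol in free energy (low modes after Grimme, 1 atm) above the reactant at its lowest located minimum at ωB97M-V/def2-TZVP//B3LYP-D3(BJ)/def2-SVP in the gas phase. The standard state closes the ladder, and the harmonic treatment gives a barrier of 28.9 kcal/mol in free energy (harmonic, 1 M) above the reactant at its lowest located minimum at ωB97M-V/def2-TZVP//B3LYP-D3(BJ)/def2-SVP in the gas phase. The treatment of the low modes after Grimme gives a barrier of 28.8 kcal/mol in free energy (low modes after Grimme, 1 M) above the reactant at its lowest located minimum at ωB97M-V/def2-TZVP//B3LYP-D3(BJ)/def2-SVP in the gas phase.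

Now for where the step leads. The path ends on a reaction energy in electronic energy between the minima at the two ends of the path at ωB97M-V/def2-TZVP//B3LYP-D3(BJ)/def2-SVP in the gas phase that comes to 15.8 kcal/mol. The same minima show a reaction energy in electronic energy between the minima at the two ends of the path at B3LYP-D3(BJ)/def2-SVP in the gas phase that comes to 21.9 kcal/mol. The two sides also have a reaction energy in electronic energy between the separate, relaxed molecules of the two sides at ωB97M-V/def2-TZVP//B3LYP-D3(BJ)/def2-SVP in the gas phase that comes to 16.6 kcal/mol. The blind forecast of 8.0 kcal/mol for the reaction energy in electronic energy between the separate, relaxed molecules of the two sides at ωB97M-V/def2-TZVP//B3LYP-D3(BJ)/def2-SVP in the gas phase came out 8.6 kcal/mol too low.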